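The question is how high the barrier of the step `N#CC[N:5]=[N+:2]=[N-:7].COC(OC)[C:4]#[C:6]C>>COC(OC)[c:4]1[n:7][n:2][n:5](CC#N)[c:6]1C` is, and what the quoted number depends on. On the azide, a cyanomethyl group sits on N5, the substituted end of the chain N5, N2, N7, while N7 is the terminal nitrogen and carries no group. On the alkyne, C4 carries the dimethoxymethyl group and C6 carries a methyl group, and these two carbons are joined by a triple bond. Two bonds form, N5-C6 and N7-C4. At the transition state the reacting atoms make a ring of five atoms. The product is a triazole that carries a substituent on each of its two ring carbons and the cyanomethyl group on N5. The step drawn here, read from left to right, is a 1,3-dipolar cycloaddition of an azide to an alkyne.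

From these structures the forecaster reasoned that neither group on the alkyne would activate it. The forecaster thought an internal alkyne should be a sluggish partner for an azide. It expected the two groups to raise the barrier somewhat above that of a terminal alkyne. The forecaster judged the pull of the cyano group on the azide to be a small help. A barrier typical of uncatalysed thermal additions to internal alkynes was therefore expected. For the reaction energy, the forecaster reasoned that two new sigma bonds and the triazole ring should release energy in quantity, and it expected electronic energies to exaggerate that release.

For the answer, energies are given in electronic energy at ωB97M-V/def2-TZVP//B3LYP-D3(BJ)/def2-SVP in the gas phase and a barrier is counted from the separated molecules, unless something else is named. The saddle point lies at a barrier of 17.2 kcal/mol at ωB97M-V/def2-TZVP//B3LYP-D3(BJ)/def2-SVP in the gas phase, in electronic energy, above the separated molecules. The blind forecast of 25.5 kcal/mol for the barrier in electronic energy above the separated molecules at ωB97M-V/def2-TZVP//B3LYP-D3(BJ)/def2-SVP in the gas phase turned out 8.3 kcal/mol too high.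

This answer changes with the method applied to the same structures. Keeping the structures of the saddle point and of the minima on both sides as B3LYP-D3(BJ)/def2-SVP gave them, the barrier in electronic energy above the separated molecules in the gas phase is 11.2 kcal/mol at B3LYP-D3(BJ)/def2-SVP, 15.1 kcal/mol at PBE0-D3(BJ)/def2-TZVP, 15.5 kcal/mol at ωB97X-D/def2-SVP and 17.2 kcal/mol at ωB97M-V/def2-TZVP. Two of these steps can also be stated as shifts from the first value. Set against B3LYP-D3(BJ)/def2-SVP, PBE0-D3(BJ)/def2-TZVP//B3LYP-D3(BJ)/def2-SVP raises the barrier, counted from the separated molecules, by 3.9 kcal/mol; both barriers are in electronic energy in the gas phase. In the same way, set against B3LYP-D3(BJ)/def2-SVP, ωB97X-D/def2-SVP//B3LYP-D3(BJ)/def2-SVP raises the barrier, counted from the separated molecules, by 4.3 kcal/mol; both barriers are in electronic energy in the gas phase.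

The medium comes last, with two continuum treatments for each of two solvents. At B3LYP-D3(BJ)/def2-SVP, in electronic energy, a conductor-like polarizable continuum model of acetonitrile in place of the gas phase raises the barrier, counted from the separated molecules, by 1.5 kcal/mol. For the second treatment of that solvent, at B3LYP-D3(BJ)/def2-SVP, in electronic energy, the SMD (solvation model based on density) continuum model of acetonitrile in place of the gas phase moves the barrier, counted from the separated molecules, by 0.7 kcal/mol: the two values count as about the same. Toluene comes next. At B3LYP-D3(BJ)/def2-SVP, in electronic energy, a conductor-like polarizable continuum model of toluene in place of the gas phase moves the barrier, counted from the separated molecules, by 0.9 kcal/mol: the two values count as about the same. With its second treatment, at B3LYP-D3(BJ)/def2-SVP, in electronic energy, the SMD (solvation model based on density) continuum model of toluene in place of the gas phase moves the barrier, counted from the separated molecules, by 0.2 kcal/mol: the two values count as about the same.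

The path leads on to the triazole. The step ends with a -69.1 kcal/mol reaction energy at ωB97M-V/def2-TZVP//B3LYP-D3(BJ)/def2-SVP in the gas phase, in electronic energy, between the minima at the two ends of the path. The same minima come with a -68.2 kcal/mol reaction energy at B3LYP-D3(BJ)/def2-SVP in the gas phase, in electronic energy, between the minima at the two ends of the path. The step also has a -77.9 kcal/mol reaction energy at ωB97M-V/def2-TZVP//B3LYP-D3(BJ)/def2-SVP in the gas phase, in electronic energy, between the separate, relaxed molecules of the two sides. The blind forecast of -58.0 kcal/mol for the reaction energy in electronic energy between the separate, relaxed molecules of the two sides at ωB97M-V/def2-TZVP//B3LYP-D3(BJ)/def2-SVP in the gas phase turned out 19.9 kcal/mol too high.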